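In `Cl[C:9]1=[CH:4]CC[CH:3]=[CH:5]1` a chlorine sits on C9, an inner carbon of the ring's diene unit, right next to the end carbon C4. The other end carbon, C3, carries a hydrogen and is joined to a ring methylene. In `O=C(C(F)(F)F)[CH:6]=[CH2:8]` the trifluoroacetyl group sits on the alkene carbon C6, and C8 is a methylene end.

What do the two molecules become? They join to `O=C(C(F)(F)F)[C@H:6]1[C@H:3]2CC[C@H:4]([C:9](Cl)=[CH:5]2)[CH2:8]1`. Two bonds form, C4-C8 and C3-C6. C9-C5 rises to a double bond, while C4-C9, C5-C3 and C8-C6 each drop to a single bond. The transition state of the calculation is exo, with the carbonyl group s-cis to the reacting C8-C6 double bond, and its reacting atoms form a ring of six atoms. The step drawn here, read from left to right, is a Diels-Alder reaction.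

How high should the barrier be? The forecaster reasoned that the trifluoroacetyl group would lower the alkene's empty orbital and make it a highly reactive partner. The diene, locked in its ring, should pay no conformational cost.

And what should the step release? The forecaster reasoned that trading two pi bonds for two sigma bonds should release energy, and it expected the new bicyclic frame to temper that release.

Where does the saddle point stand? Here the level is ωB97M-V/def2-TZVP//B3LYP-D3(BJ)/def2-SVP in the gas phase, energies are told in electronic energy and a barrier is measured from the separated molecules, save where something else is named. From the two free molecules the calculation arrives at a barrier of 13.1 kcal/mol in electronic energy above the separated molecules at ωB97M-V/def2-TZVP//B3LYP-D3(BJ)/def2-SVP in the gas phase. The blind forecast of 14.5 kcal/mol for the barrier in electronic energy above the separated molecules at ωB97M-V/def2-TZVP//B3LYP-D3(BJ)/def2-SVP in the gas phase lies 1.4 kcal/mol over the calculated value and counts as a hit.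

What does the kind of energy do to that figure? Zero-point energy comes in next, and the saddle point stands at a barrier of 15.0 kcal/mol in electronic energy with zero-point energy above the separated molecules at ωB97M-V/def2-TZVP//B3LYP-D3(BJ)/def2-SVP in the gas phase. Enthalpy brings a barrier of 14.3 kcal/mol in enthalpy above the separated molecules at ωB97M-V/def2-TZVP//B3LYP-D3(BJ)/def2-SVP in the gas phase. The step to free energy brings a barrier of 28.4 kcal/mol in free energy (harmonic, 1 atm) above the separated molecules at ωB97M-V/def2-TZVP//B3LYP-D3(BJ)/def2-SVP in the gas phase.

The treatment of low modes after Grimme gives each vibration an entropy between that of a harmonic oscillator and that of a free rotor, closer to the rotor the softer the vibration, and it leaves zero-point energy and enthalpy harmonic. With this treatment the calculation has a barrier of 29.2 kcal/mol in free energy (low modes after Grimme, 1 atm) above the separated molecules at ωB97M-V/def2-TZVP//B3LYP-D3(BJ)/def2-SVP in the gas phase. A change of standard state brings a barrier of 27.3 kcal/mol in free energy (low modes after Grimme, 1 M) above the separated molecules at ωB97M-V/def2-TZVP//B3LYP-D3(BJ)/def2-SVP in the gas phase.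

Does the starting point of the count matter? The two partners also form a complex at the reactant end of the path. Counted from there, the saddle point stands at a barrier of 19.3 kcal/mol in electronic energy above the complex of the two partners at ωB97M-V/def2-TZVP//B3LYP-D3(BJ)/def2-SVP in the gas phase. The same complex, in the last kind of free energy, gives a barrier of 21.5 kcal/mol in free energy (low modes after Grimme, 1 M) above the complex of the two partners at ωB97M-V/def2-TZVP//B3LYP-D3(BJ)/def2-SVP in the gas phase.

Where does the step lead? The path shows a reaction energy that comes to -33.7 kcal/mol in electronic energy between the minima at the two ends of the path at ωB97M-V/def2-TZVP//B3LYP-D3(BJ)/def2-SVP in the gas phase. The geometry method shows a reaction energy that comes to -28.9 kcal/mol in electronic energy between the minima at the two ends of the path at B3LYP-D3(BJ)/def2-SVP in the gas phase. The two sides show a reaction energy that comes to -39.9 kcal/mol in electronic energy between the separate, relaxed molecules of the two sides at ωB97M-V/def2-TZVP//B3LYP-D3(BJ)/def2-SVP in the gas phase. The blind forecast of -33.0 kcal/mol for the reaction energy in electronic energy between the separate, relaxed molecules of the two sides at ωB97M-V/def2-TZVP//B3LYP-D3(BJ)/def2-SVP in the gas phase lies 6.9 kcal/mol over the calculated value.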